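`[H]/[N:9]=[C:6](/C)C=C.[H]/N=[C:1](\C)[NH2:3]`

Ring of the reacting atoms at the saddle point: C1, N3, N9 and C6, four atoms, in the step `[H]/[N:9]=[C:6](/C)C=C.[H]/N=[C:1](\C)[NH2:3]>>[H]/N=[C:1](\C)[C:6](C)(C=C)[NH:9][NH2:3]`. Reading the left side: C6 carries a methyl group, a vinyl group and the double bond to N9, which has one hydrogen. C1 carries a methyl group, the amino nitrogen N3 and a doubly bonded nitrogen that takes no part in the bond changes. Reading the right side: C1 and C6 are joined, N3 is bonded to N9, and the chain from C6 through N9 ends in an amino group. So C1-C6 forms, N3-N9 forms, C1-N3 breaks and C6-N9 drops to a single bond. The methyl and vinyl groups on C6 come through as drawn.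

The saddle point and the minima on both sides were optimised at B3LYP-D3(BJ)/def2-SVP in the gas phase, and every other level here is a single point on those geometries. Open questions: how high is the barrier of this step? What does the dispersion term contribute? How far apart do the levels put the number?

Unless something else is named, an energy here is an electronic energy at B3LYP-D3(BJ)/def2-SVP in the gas phase, and a barrier is counted from the separated molecules. For this saddle point, the calculation arrives at a 79.3 kcal/mol barrier in electronic energy above the separated molecules at B3LYP-D3(BJ)/def2-SVP in the gas phase. Taking away the dispersion term, with the same basis set, leaves an 87.0 kcal/mol barrier in electronic energy above the separated molecules at B3LYP/def2-SVP//B3LYP-D3(BJ)/def2-SVP in the gas phase. At B3LYP-D3(BJ)/def2-SVP, in electronic energy, the D3(BJ) dispersion term lowers the barrier, counted from the separated molecules, by 7.8 kcal/mol. The remaining level has another functional and another basis set, and the single point there comes to an 85.8 kcal/mol barrier in electronic energy above the separated molecules at M06-2X/def2-TZVP//B3LYP-D3(BJ)/def2-SVP in the gas phase. In electronic energy in the gas phase, the change from B3LYP-D3(BJ)/def2-SVP to M06-2X/def2-TZVP//B3LYP-D3(BJ)/def2-SVP raises the barrier, counted from the separated molecules, by 6.6 kcal/mol.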